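What can be read off before any number is asked for? The drawing is `[CH2:5]=[CH:4][CH:2]=[CH2:8].CN(C)C(=O)[C:6]#[C:9]C(F)(F)F>>CN(C)C(=O)[C:6]1=[C:9](C(F)(F)F)[CH2:8][CH:2]=[CH:4][CH2:5]1`. C6 carries the dimethylamide group, C9 carries the trifluoromethyl group, and a triple bond joins these two carbons. C5 and C8 are the bare methylene ends of the four-carbon chain, with C4 and C2 between them. On the right stands a ring of six carbons. C5-C6 and C8-C9 form, C4-C2 rises to a double bond, C6-C9 drops to a double bond, and C5-C4 and C2-C8 drop to a single bond.

The step drawn here, read from left to right, is a Diels-Alder reaction with an alkyne as the dienophile. Turning an acyl group about its bond to the alkyne carbon can give more than one saddle point, and only one of them is given here, so its barrier is not shown to be the lowest; a check of eight reactions of amide, aldehyde, trifluoromethyl ketone and diester alkynes (b3lyp-d3bj with def2-svp, up to five starts each) found two to four, the two lowest about the same in height on six, close on two.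

What height should one expect for this climb? The forecaster reasoned that the amide carbonyl and the trifluoromethyl group would both lower the empty orbital of the alkyne. It thought the amide a weaker activator than an ester or a ketone because the nitrogen lone pair would push density back into the carbonyl. It expected an alkyne to be a little less reactive than an alkene because the short and stiff triple bond would cost more to distort. The forecaster guessed a barrier a little under that of butadiene with unactivated ethylene.

And how far down should the step lead? The forecaster expected a strongly exothermic step. It reasoned that an alkyne should release more than an alkene because its pi bond would be weak and the product would gain a conjugated double bond.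

A sceptic first wants the terms of the count: what follows is electronic energy at ωB97M-V/def2-TZVP on geometries from B3LYP-D3(BJ)/def2-SVP in the gas phase, with each barrier counted from the separated molecules, wherever nothing else is named. The saddle point carries a 13.8 kcal/mol barrier above the separated molecules, in electronic energy at ωB97M-V/def2-TZVP//B3LYP-D3(BJ)/def2-SVP in the gas phase. On the height of that saddle point, the blind forecast of 17.0 kcal/mol for the barrier in electronic energy above the separated molecules at ωB97M-V/def2-TZVP//B3LYP-D3(BJ)/def2-SVP in the gas phase proved 3.2 kcal/mol too high.

Is that the barrier to quote? It counts electronic energy alone, and each further term has to be examined in turn. Does zero-point motion matter? Here the calculation has a 15.1 kcal/mol barrier above the separated molecules, in electronic energy with zero-point energy at ωB97M-V/def2-TZVP//B3LYP-D3(BJ)/def2-SVP in the gas phase. And enthalpy? In this case the barrier, counted from the separated molecules, moves by 0.7 kcal/mol when enthalpy takes the place of electronic energy at B3LYP-D3(BJ)/def2-SVP in the gas phase: the two values count as about the same.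

The free energy of activation is the difference in Gibbs free energy between the saddle point and the separated molecules at a stated temperature and standard state, the quantity that enters the rate constant of a step.

For that quantity the computed answer is a 28.6 kcal/mol barrier above the separated molecules, in free energy (harmonic, 1 atm) at ωB97M-V/def2-TZVP//B3LYP-D3(BJ)/def2-SVP in the gas phase. Do the low modes disturb this answer? Their treatment yields a 28.8 kcal/mol barrier above the separated molecules, in free energy (low modes after Grimme, 1 atm) at ωB97M-V/def2-TZVP//B3LYP-D3(BJ)/def2-SVP in the gas phase. What remains to be asked about is the standard state. The harmonic count then stands as a 26.7 kcal/mol barrier above the separated molecules, in free energy (harmonic, 1 M) at ωB97M-V/def2-TZVP//B3LYP-D3(BJ)/def2-SVP in the gas phase. The count with treated low modes stands as a 26.9 kcal/mol barrier above the separated molecules, in free energy (low modes after Grimme, 1 M) at ωB97M-V/def2-TZVP//B3LYP-D3(BJ)/def2-SVP in the gas phase.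

Where does the step lead? The path ends with a reaction energy that comes to -68.7 kcal/mol between the minima at the two ends of the path, in electronic energy at ωB97M-V/def2-TZVP//B3LYP-D3(BJ)/def2-SVP in the gas phase. The geometry method reports a reaction energy that comes to -68.4 kcal/mol between the minima at the two ends of the path, in electronic energy at B3LYP-D3(BJ)/def2-SVP in the gas phase. The relaxed molecules give a reaction energy that comes to -71.2 kcal/mol between the separate, relaxed molecules of the two sides, in electronic energy at ωB97M-V/def2-TZVP//B3LYP-D3(BJ)/def2-SVP in the gas phase. The blind forecast of -52.0 kcal/mol for the reaction energy in electronic energy between the separate, relaxed molecules of the two sides at ωB97M-V/def2-TZVP//B3LYP-D3(BJ)/def2-SVP in the gas phase proved 19.2 kcal/mol too high.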